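`C[C@H](c1cccc(C(F)(F)F)c1)[CH:4]=[O+:1][BH3-:7]`

Start with the bonds that have to be made and broken. H7-C4 forms and B7-H7 breaks, so the hydrogen named H7 has to pass from boron to carbon. Here is the step as drawn: `C[C@H](c1cccc(C(F)(F)F)c1)[CH:4]=[O+:1][BH3-:7]>>C[C@H](c1cccc(C(F)(F)F)c1)[CH2:4][O:1][BH2:7]`. As drawn, from left to right, this step is a hydride shift from boron to carbon in the Lewis adduct of a borane and a carbonyl compound.

Take the left side of the drawing and read it atom by atom with me. B7 carries three hydrogens, H7 among them, and a formal negative charge. It is bonded to O1, which carries a formal positive charge and is joined to C4 by a double bond. C4 holds one hydrogen of its own and is bonded to a carbon that bears a methyl group and a benzene ring. That ring has a trifluoromethyl group in the meta position.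

Now the right side. C4 carries the former H7 as well as its own hydrogen, and C4-O1 drops to a single bond. O1 stays bonded to B7, which keeps two hydrogens, and the formal charges on boron and oxygen are gone.

Two things are open for you at this stage: how high the barrier is and where the transition state lies on the path. You need the ground rules for the numbers. The level is B3LYP-D3(BJ)/def2-SVP in the gas phase and the energies are given in electronic energy, unless something else is named; a barrier is counted from the minimum at the reactant end of the path. By bond order is meant the Wiberg bond order in the IAO basis.

So, how high is the barrier you have to climb? The calculation gives a barrier in electronic energy above the minimum at the reactant end of the path at B3LYP-D3(BJ)/def2-SVP in the gas phase that comes to 15.1 kcal/mol. Right beside it stands a barrier in electronic energy above the minimum at the reactant end of the path at ωB97M-V/def2-TZVP//B3LYP-D3(BJ)/def2-SVP in the gas phase that comes to 13.5 kcal/mol.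

Where does the transition state lie? The transition state comes at 3% of the stretch of the path in which the bonds change. Judged by how far the bond changes have come, the transition state is early. The path has a single stage.

Now walk the path from the reactant end, and keep your eyes on H7 and its two partners, B7 and C4. 1% into the stretch of the path in which the bonds change, the electronic energy at B3LYP-D3(BJ)/def2-SVP in the gas phase stands at 15.1 kcal/mol above the minimum at the reactant end of the path; H7-C4 is 2.12 Å long (bond order 0.05), B7-H7 is 1.24 Å long (0.89).

And at the next point, how do C4 and B7 share H7? 50% into that stretch the energy stands at -1.6 kcal/mol; H7-C4 is 1.26 Å long (bond order 0.59), B7-H7 is 1.46 Å long (0.30).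

At 50% of that stretch the path is not yet at its end: the energy there lies 36.3 kcal/mol above the minimum at the product end of the path. Overall the step comes out with a -37.9 kcal/mol reaction energy in electronic energy between the minima at the two ends of the path at B3LYP-D3(BJ)/def2-SVP in the gas phase.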